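Which groups sit where, read off the drawing: `O=[C:3]=[C:4](Cl)Cl.Clc1ccccc1C[C:2]#[CH:5]>>O=[C:3]1[C:4](Cl)(Cl)[C:2](Cc2ccccc2Cl)=[CH:5]1`. As drawn, from left to right, this step is a [2+2] cycloaddition of a ketene with an alkyne to a cyclobutenone.

The ketene is `O=[C:3]=[C:4](Cl)Cl`. C3 is its central carbon, double-bonded to the oxygen on one side and to C4 on the other, and C4 carries two chlorine atoms. The alkyne is `[CH:5]#[C:2]Cc1ccccc1Cl`, a terminal one: C5 bears the hydrogen, and C2 bears a methylene group. That methylene links C2 to a benzene ring, with a chlorine on the ring carbon ortho to the point of attachment.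

The partners are joined in one orientation as drawn: the dichlorinated carbon C4 binds C2, the alkyne carbon carrying the methylene, and the carbonyl carbon C3 binds C5, the alkyne carbon carrying the hydrogen. Two bonds form, C4-C2 and C3-C5. C4-C3 drops to a single bond. C5-C2, a triple bond in the alkyne, is drawn as a double bond in the product.

New in `O=[C:3]1[CH:5]=[C:2](Cc2ccccc2Cl)[C:4]1(Cl)Cl` is a four-membered carbon ring. C3 is now a ring ketone carbon, C4 a saturated ring carbon holding its two chlorine atoms, and the ring alkene joins C2 to C5.

Geometries from B3LYP-D3(BJ)/def2-SVP; on them electronic energies in the gas phase, barriers from the separated molecules. 14.5 kcal/mol at M06-2X/def2-TZVP, 13.9 kcal/mol at ωB97M-V/def2-TZVP: this step's barrier moves by -0.6 kcal/mol between the two. The median move among 102 steps of its class computed alike is -0.8 kcal/mol; eight of ten are found in the span from -1.5 kcal/mol to 0.0 kcal/mol: this step lies inside that span. Take the barrier at M06-2X/def2-TZVP of a next step computed alike and add the median of its class; the barrier at ωB97M-V/def2-TZVP should lie within 0.8 kcal/mol of that: eight of ten or more of the steps counted came within the allowance. The bare distance between this step's two barriers is 0.6 kcal/mol; the sum with the median is 13.7 kcal/mol, 0.2 kcal/mol the distance left: within the allowance. This step is not among the 102 steps counted.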